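Let us begin with what the forecaster can see and what it cannot. It has the structures, the bonds that change, the level and the medium. It has no energy, no length and no charge from the calculation. So we put on the board what it had in front of it, the reaction as drawn: `CC[C:2]#[C:5][C@@H:9](C)[O:8][S:7]C>>CC[C:2](=[C:5]=[CH:9]C)[S@@:7](C)=[O:8]`. The step drawn here, read from left to right, is a [2,3]-sigmatropic rearrangement of a propargylic sulfenate to an allenyl sulfoxide.

We read the left side slowly. C9 carries a methyl group and O8. O8 is joined to S7, and S7 carries the other methyl group. C9 is also joined to C5, C5 is tied to C2 by a triple bond, and C2 carries the ethyl group. On the right side S7 is bonded to C2, O8 remains on S7 as the sulfoxide oxygen, and C2, C5 and C9 make up the allene. One bond forms, C2-S7, and one breaks, C9-O8. In the same step C2-C5 goes from triple to double as drawn, and C5-C9 and O8-S7 each rise to a double bond. Follow the atoms round with the marker: S7, O8, C9, C5, C2 and back to S7. The reacting atoms form a ring of five atoms.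

Now let us retell the forecaster's reasoning. The forecaster argued that the sulfur-oxygen double bond of a sulfoxide should be much stronger than the single bond of a sulfenate. The forecaster concluded that the product should lie well below the reactant. It expected an early transition state for a concerted step so strongly exothermic. The forecaster expected C9-O8 to be stretched only moderately, because the secondary propargylic carbon C9 should bear partial positive character. The forecaster thought C2-S7 should still stand well above its final length, since large, soft sulfur should begin bonding at considerable distance. It expected the methyl group on C9 and the ethyl group on C2 to lower the barrier slightly. The forecaster judged the propargylic shift to be at least as easy as the allylic one. It expected a facile step.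

Now we turn to the calculation. The path has a single stage. The transition state carries a single imaginary frequency of 275i cm-1.

How far has the carbon-oxygen bond opened? We start from C9-O8 measuring 1.44 Å at the reactant end of the path. The optimised structure has C9-O8 measuring 1.98 Å at the transition state. The forecast of 1.98 Å for C9-O8 was exactly right, which counts as a hit.

And the bond that is being made? Its final value is C2-S7 measuring 1.86 Å at the product end of the path. The computed transition state has C2-S7 measuring 2.34 Å at the transition state. The forecast of 2.40 Å for C2-S7 was 0.06 Å too long, which counts as a hit.

Lengths are one language, and electrons are another. A word on terms for what comes next: bond orders are Wiberg bond orders in the IAO basis and charges are IAO charges. The two bonds on our board show a bond order of 0.37 for C2-S7 at the transition state and a bond order of 0.39 for C9-O8. What of the other bonds around the ring? There we read a bond order of 1.42 for C5-C9, a bond order of 1.14 for O8-S7 and a bond order of 2.31 for C2-C5.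

We can also put the charges on the sulfur and the oxygen beside their starting values. The reactant end has 0.32 e on S7 at the reactant end of the path and -0.51 e on O8. The transition state has 0.68 e on S7 at the transition state and -0.69 e on O8.

Next we ask how far along the path each bond stands. C2-S7 stands at 47% of its change in bond order, and C9-O8 stands at 58% of its change in bond order. The two forming and breaking bonds have made 53% of their change in bond order on average, and the calculation has a synchronicity of 0.90 at the transition state. As to the look of this structure, the blind forecast that the transition state would be early does not hold: this is a central transition state.

That leaves the energies, which we have kept for the end of the board. Here the level is B3LYP-D3(BJ)/def2-SVP in the gas phase, energies are told in free energy (harmonic, 1 M) and a barrier is measured from the minimum at the reactant end of the path, save where something else is named. For the step as a whole the calculation gives an 8.8 kcal/mol reaction energy between the minima at the two ends of the path, in free energy (harmonic, 1 M) at B3LYP-D3(BJ)/def2-SVP in the gas phase. The blind forecast that the product would lie well below the reactant does not hold at this level. The climb comes out as a 21.2 kcal/mol barrier above the minimum at the reactant end of the path, in free energy (harmonic, 1 M) at B3LYP-D3(BJ)/def2-SVP in the gas phase. The blind forecast of 17.0 kcal/mol for the barrier in free energy (harmonic, 1 M) above the minimum at the reactant end of the path at B3LYP-D3(BJ)/def2-SVP in the gas phase was 4.2 kcal/mol too low. The def2-SVP basis is too small for the bonds of oxidised sulfur. B3LYP-D3(BJ)/def2-SVP puts this step's reaction energy too high: on the same geometries ωB97M-V/def2-TZVP gives +0.3 kcal/mol in free energy.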